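Which bonds have to be made, and which have to be broken, in `COC(=O)[N-:6]/[N+:1](C)=[N:9]/C.CC[C:4]#[CH:8]>>CC[C:4]1=[CH:8][N:6](C(=O)OC)[N:1](C)[N:9]1C`?

The step drawn here, read from left to right, is a 1,3-dipolar cycloaddition of an azimine to an alkyne.

Two bonds form: N9-C4 and N6-C8. No bond breaks in the drawing, and every atom bonded to a neighbour in a reactant stays bonded to that neighbour in the product. N9-N1 drops to a single bond from the double bond drawn in the reactant. C4-C8 drops from a triple bond to a double bond.

What does the azimine bring to these bonds? The molecule `C/[N:9]=[N+:1](\C)[N-:6]C(=O)OC` is an open chain of three nitrogen atoms. N1 stands in the middle, carries a methyl group and bears the formal positive charge. N9 stands at one end, carries a methyl group and is double-bonded to N1. N6 stands at the other end, bears the formal negative charge and carries the methoxycarbonyl group through its carbonyl carbon. The two formal charges cancel, and the molecule as a whole is neutral.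

What does the alkyne bring? The molecule `[CH:8]#[C:4]CC` is a terminal alkyne with its triple bond between C4 and C8. C4 is the inner alkyne carbon and carries the ethyl group. C8 is the terminal carbon and carries one hydrogen.

Which end of the chain meets which carbon? N9, the methyl-bearing end, bonds to C4, the carbon with the ethyl group. N6, the end with the methoxycarbonyl group, bonds to C8, the carbon with the hydrogen.

What is new in the product? The molecule `CCC1=CN(C(=O)OC)N(C)N1C` has a ring of five atoms, made up of the three nitrogens in a row and the two alkyne carbons. It is drawn with neutral atoms throughout, and each ring atom keeps the group it brought.

B3LYP-D3(BJ)/def2-SVP, gas phase, for energies, geometries and harmonic frequencies alike; in this class two molecules meet at the saddle point, and both barriers count from the separated molecules.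

Vibrations keep half a quantum each even at absolute zero: the zero-point energy; its change on the way to the saddle point goes into the barrier.

The barrier goes from 6.8 kcal/mol in electronic energy to 7.9 kcal/mol with zero-point energy: by +1.1 kcal/mol.

Over 338 counted reactions of the class: a median of +1.0 kcal/mol, +0.7 kcal/mol to +1.3 kcal/mol for four in five.

Adding 1.0 kcal/mol to the electronic barrier of each of these reactions gave the one with zero-point energy to within 0.3 kcal/mol in at least four cases in five: the margin to keep.

For this reaction the sum is 7.8 kcal/mol, the computed barrier 7.9 kcal/mol: a gap of 0.1 kcal/mol, inside the margin.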